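Bonds to settle in `C[C:2](=[O:8])[C:10](c1ccccn1)=[C:9]=[O:7].CO[C:3]#[CH:4]>>CO[c:3]1[o:8][c:2](C)[c:10](-c2ccccn2)[c:9](=[O:7])[cH:4]1`: O8-C3 and C9-C4 are the new ones, and the bonds that give way are O8-C2, C10-C9 and C3-C4, each keeping its two atoms joined.

As drawn, from left to right, this step is a [4+2] cycloaddition of an alpha-oxoketene with an alkyne to a 4H-pyran-4-one.

Start with the ketene side. C9 is the central ketene carbon, doubly bonded to C10 on one side and to O7 on the other. C10 carries two substituents: a pyridine ring, attached through the carbon next to its ring nitrogen, and an acetyl group whose carbonyl carbon is C2, with O8 on it and a methyl group beside it. So a four-atom stretch, O8, C2, C10, C9, runs from the acetyl oxygen to the ketene carbon, and both of its ends take up the alkyne.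

The other molecule is methoxyacetylene. C3 and C4 are joined by a triple bond; C3 bears the methoxy group through its oxygen, and C4 is the terminal carbon with one hydrogen. The pairing as drawn puts O8 on the methoxy-bearing C3 and C9 on the hydrogen-bearing C4.

Along the stretch, O8-C2 drops to a single bond, C2-C10 rises to a double bond, and C10-C9 drops to a single bond. C3-C4 goes from a triple to a double bond.

New in the product is a six-membered ring of O8, C2, C10, C9, C4 and C3. O8 is now the ring oxygen between C2 and C3, C3 carries it next to the methoxy group, and C9 is the ring carbonyl carbon with O7 on it.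

Counted from the separated molecules: electronic energies, gas phase, geometries from B3LYP-D3(BJ)/def2-SVP throughout. At B3LYP-D3(BJ)/def2-SVP this step's barrier is 8.5 kcal/mol, at B3LYP-D3(BJ)/def2-TZVP 11.5 kcal/mol: a move by +3.0 kcal/mol. The class's own record, 127 steps computed alike: a median move of +3.4 kcal/mol, eight of ten from +2.9 kcal/mol to +4.1 kcal/mol: this step lies inside that span. A next step of this class computed alike: its barrier at B3LYP-D3(BJ)/def2-SVP plus the class's median, give or take 0.7 kcal/mol, is what to expect at B3LYP-D3(BJ)/def2-TZVP: it held in eight of ten or more of these steps. This step's own sum, 11.9 kcal/mol, misses its barrier at B3LYP-D3(BJ)/def2-TZVP by 0.4 kcal/mol: within the allowance; taken as it is, the barrier at B3LYP-D3(BJ)/def2-SVP misses that at B3LYP-D3(BJ)/def2-TZVP by 3.0 kcal/mol; this step is one of the 127 steps counted.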